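A: Begin with the starting ring as drawn, `C[c:3]1[n:7][cH:4][c:1](C)[n:2]1O`. It is a five-membered ring with two nitrogens. N2 carries the hydroxyl group, and its two ring neighbours C1 and C3 each carry a methyl group. N7 has no substituent, and C4 bears the only ring hydrogen.

B: And the fork?

A: Both paths contract the ring to three members and leave N2 outside it, in an exocyclic carbon-nitrogen double bond that keeps the hydroxyl group. In path 1, N2-C1 breaks and C1-N7 forms, giving `C[C:1]1=[CH:4][N:7]1/[C:3](C)=[N:2]/O`. In path 2, N2-C3 breaks and C3-C4 forms, giving `CC1=NC1/C(C)=N/O`.

B: What do the small rings look like as drawn?

A: In the product of path 1 the small ring holds a carbon-carbon double bond, and N7 is singly bonded to three carbons. In the product of path 2 the small ring holds a carbon-nitrogen double bond, and C4 is the saturated carbon that carries the side chain.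

B: What would one say from the structures alone?

A: The forecaster reasoned that the nitrogen lone pair in the ring of path 1 would share three atoms with a carbon-carbon double bond. It thought that this four-electron cyclic arrangement would be strongly destabilising. The forecaster judged that the ring of path 2 would be the normal, isolable kind, free of that interaction. It reasoned that the transition state of path 1 should already carry part of the penalty. The methyl and hydroxyl groups were expected to make no difference between the two paths. The forecaster expected that path 2 would have the lower barrier by a wide margin.

B: Conventions, please, then the answer.

A: For the energies, unless something else is named, an energy here is an electronic energy at ωB97M-V/def2-TZVP on geometries from B3LYP-D3(BJ)/def2-SVP in the gas phase, and a barrier is counted from the minimum at the reactant end of the path. On which barrier lies below the other, the blind forecast that path 2 would have the lower barrier holds: the barrier in electronic energy above the minimum at the reactant end of the path at ωB97M-V/def2-TZVP//B3LYP-D3(BJ)/def2-SVP in the gas phase on path 2, 88.2 kcal/mol, is lower than that on path 1, 99.3 kcal/mol.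

B: And the size of the difference?

A: The blind forecast of 18.0 kcal/mol for the gap by which path 2 would lie below the other, both barriers taken in electronic energy above the minimum at the reactant end of the path at ωB97M-V/def2-TZVP//B3LYP-D3(BJ)/def2-SVP in the gas phase, came out 6.9 kcal/mol too large. In the calculation, the barrier in electronic energy above the minimum at the reactant end of the path at ωB97M-V/def2-TZVP//B3LYP-D3(BJ)/def2-SVP in the gas phase of path 2 lies 11.1 kcal/mol below that of path 1, and path 2 is favoured over path 1, of the paths computed.

B: Where do the two product ends lie?

A: According to the computed end points, the reaction energy in electronic energy between the minima at the two ends of the path at ωB97M-V/def2-TZVP//B3LYP-D3(BJ)/def2-SVP in the gas phase on path 1, 76.8 kcal/mol, is higher than that on path 2, 39.8 kcal/mol.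

B: Now the transition states. How is bond change counted?

A: A note on that: bond orders are Wiberg bond orders in the IAO basis, at B3LYP-D3(BJ)/def2-SVP. Regarding position, the transition state is late in both paths.

B: Take path 1, bond by bond.

A: At its saddle point N2-C1 stands at 90% of its change in bond order at the transition state of path 1, while C1-N7 stands at 66% of its change in bond order.

B: And path 2?

A: There N2-C3 stands at 77% of its change in bond order at the transition state of path 2, and C3-C4 stands at 44% of its change in bond order. As for the sequence within each, N2-C1 is further along than C1-N7 at the transition state of path 1, and at the transition state of path 2, N2-C3 is further along than C3-C4.

B: How evenly do all the changing bonds move?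

A: Side by side, the synchronicity at the transition state of path 2, 0.73, is smaller than that at the transition state of path 1, 0.85.

B: Does the mean share of bond change at the transition state go along with the barrier here?

A: In this pair the lower barrier in electronic energy above the minimum at the reactant end of the path at ωB97M-V/def2-TZVP//B3LYP-D3(BJ)/def2-SVP in the gas phase goes with the smaller mean share of their change in bond order that the two forming and breaking bonds have made at the transition state.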